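What can be read off before any energy is asked for? In `COC(=O)c1ccc([C:1]2=[C:5](C#N)[C@@H:6]3O[C@H:7]2[CH:2]=[CH:9]3)cc1`, C6 and C7 are the bridgehead carbons, linked by an oxygen atom and by two carbon bridges. C1 bears the aryl ring with its ester group, C5 bears the cyano group, and these two carbons are doubly bonded. The other bridge, C2 and C9, is also doubly bonded and carries hydrogen and no other group.

Two cuts are open. Breaking C6-C9 and C7-C2 sets free `C#C` and leaves `COC(=O)c1ccc(-[c:1]2[cH:7]o[cH:6][c:5]2C#N)cc1`, where the aryl and cyano groups stay on the new furan ring. Breaking C6-C5 and C7-C1 sets free `COC(=O)c1ccc(C#CC#N)cc1` and leaves the bare furan, `c1ccoc1`. Losing the bare bridge is the loss of less substituted bridge path; losing the bridge with the two groups is the loss of more substituted bridge path. What the drawing cannot tell is how high each barrier stands.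

From the structures alone, the forecaster reasoned that the stretching bonds at C1 and C5 would let the incipient alkyne conjugate with the arene and the nitrile. It reasoned that an electron-rich furan and an electron-poor conjugated alkyne would give a polarised transition state and that this polarisation would lower the barrier. For the other cut it expected that the plain carbons C2 and C9 would bring no such conjugation and that a furan bearing the aryl and cyano groups would be a poorer donor. The forecaster expected that the loss of more substituted bridge path would have the lower barrier, and it guessed the size of the gap.

Energies are given in electronic energy at ωB97M-V/def2-TZVP//B3LYP-D3(BJ)/def2-SVP in the gas phase, unless something else is named, and a barrier is counted from the reactant at its lowest located minimum. On the ordering of the two barriers, the blind forecast that the loss of more substituted bridge path would have the lower barrier holds: the barrier in electronic energy above the reactant at its lowest located minimum at ωB97M-V/def2-TZVP//B3LYP-D3(BJ)/def2-SVP in the gas phase on the loss of less substituted bridge path, 43.5 kcal/mol, is higher than that on the loss of more substituted bridge path, 39.7 kcal/mol. The blind forecast of 4.0 kcal/mol for the gap by which the loss of more substituted bridge path would lie below the other, both barriers taken in electronic energy above the reactant at its lowest located minimum at ωB97M-V/def2-TZVP//B3LYP-D3(BJ)/def2-SVP in the gas phase, came out 0.2 kcal/mol too large, which counts as a hit.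

Set side by side, the barrier in electronic energy above the reactant at its lowest located minimum at ωB97M-V/def2-TZVP//B3LYP-D3(BJ)/def2-SVP in the gas phase of the loss of less substituted bridge path lies 3.8 kcal/mol above that of the loss of more substituted bridge path. The loss of more substituted bridge path is favoured over the loss of less substituted bridge path, of the paths computed.

What has happened to the breaking bonds at each saddle point? Bond orders are Wiberg bond orders in the IAO basis, at B3LYP-D3(BJ)/def2-SVP. C6-C9 has covered 60% of the way to its product bond order at the transition state of the loss of less substituted bridge path, and C7-C2 has covered 62% of the way to its product bond order. C7-C2 and C6-C9 are about equally far along at the transition state of the loss of less substituted bridge path. Turning to the other pair, C6-C5 has covered 66% of the way to its product bond order at the transition state of the loss of more substituted bridge path, and C7-C1 has covered 54% of the way to its product bond order.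

Do the two pairs differ on average? The mean share of their change in bond order that the two breaking bonds have made at the transition state of the loss of more substituted bridge path, 60%, and that at the transition state of the loss of less substituted bridge path, 61%, are about the same. And what of the synchronicity of each transition state? The synchronicity at the transition state of the loss of more substituted bridge path, 0.89, is smaller than that at the transition state of the loss of less substituted bridge path, 0.98. Where do the saddle points lie along the way? The transition state is late in both paths.

How do the separated molecules of the two sides compare? The reaction energy in electronic energy between the separate, relaxed molecules of the two sides at ωB97M-V/def2-TZVP//B3LYP-D3(BJ)/def2-SVP in the gas phase on the loss of less substituted bridge path, 19.2 kcal/mol, is higher than that on the loss of more substituted bridge path, 18.0 kcal/mol. A sceptic's last check repeats the barriers at the level of the geometries, where the barrier in electronic energy above the reactant at its lowest located minimum at B3LYP-D3(BJ)/def2-SVP in the gas phase on the loss of more substituted bridge path, 32.8 kcal/mol, is lower than that on the loss of less substituted bridge path, 39.9 kcal/mol.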